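The ring of reacting atoms at the saddle point has five members, and the reaction that builds it reads `COC(=O)[C:5](C#N)=[N+:4]=[N-:2].O=C(C(F)(F)F)[CH:9]=[CH2:3]>>COC(=O)[C@@:5]1(C#N)[N:4]=[N:2][C@H:9](C(=O)C(F)(F)F)[CH2:3]1`. The step drawn here, read from left to right, is a 1,3-dipolar cycloaddition of a diazo compound to an alkene. The five atoms are C5, N4 and N2 from `COC(=O)C(C#N)=[N+]=[N-]`, with C3 and C9 from `C=CC(=O)C(F)(F)F`.

C5 is the diazo carbon, and it bears the ester group and the cyano group. N4 is bonded to C5 and N2 to N4; as drawn, N4 carries the positive formal charge and N2 the negative one. In the other molecule, C9 bears the carbonyl group with its trifluoromethyl group, and C3 is the methylene end of the double bond. Two bonds form: C5-C3 and N2-C9. C5-N4 drops to a single bond, and C3-C9 drops to a single bond as well. In `COC(=O)[C@:5]1(C#N)[CH2:3][C@@H:9](C(=O)C(F)(F)F)[N:2]=[N:4]1`, C5 is bonded to C3 and N4, and C9 is bonded to N2 and C3.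

The saddle point and the minima on both sides were optimised at B3LYP-D3(BJ)/def2-SVP. Each further level in this discussion is a single point on those same geometries. What height does the barrier take at each level? What reaction energy goes with each? And how far does each barrier stand from the value at the level of the geometry? Here the level is B3LYP-D3(BJ)/def2-SVP in the gas phase, energies are told in electronic energy and a barrier is measured from the separated molecules, save where something else is named.

The step has a barrier of 12.5 kcal/mol in electronic energy above the separated molecules at B3LYP-D3(BJ)/def2-SVP in the gas phase. With the basis set kept and another functional in its place, the calculation on those geometries gives a barrier of 11.5 kcal/mol in electronic energy above the separated molecules at PBE0-D3(BJ)/def2-SVP//B3LYP-D3(BJ)/def2-SVP in the gas phase. A different functional and a different basis set give a barrier of 16.1 kcal/mol in electronic energy above the separated molecules at M06-2X/6-311+G(d,p)//B3LYP-D3(BJ)/def2-SVP in the gas phase. Another single point has a barrier of 17.3 kcal/mol in electronic energy above the separated molecules at ωB97X-D/6-311+G(d,p)//B3LYP-D3(BJ)/def2-SVP in the gas phase. The same functional on a further basis set gives a barrier of 19.8 kcal/mol in electronic energy above the separated molecules at ωB97X-D/def2-TZVP//B3LYP-D3(BJ)/def2-SVP in the gas phase.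

Now the reaction energies, taken in the same order of levels. The passage from the two reactants to the product has a reaction energy of -19.5 kcal/mol in electronic energy between the separate, relaxed molecules of the two sides at B3LYP-D3(BJ)/def2-SVP in the gas phase. The first single point brings a reaction energy of -27.4 kcal/mol in electronic energy between the separate, relaxed molecules of the two sides at PBE0-D3(BJ)/def2-SVP//B3LYP-D3(BJ)/def2-SVP in the gas phase. The next gives a reaction energy of -23.8 kcal/mol in electronic energy between the separate, relaxed molecules of the two sides at M06-2X/6-311+G(d,p)//B3LYP-D3(BJ)/def2-SVP in the gas phase. Then comes a reaction energy of -23.6 kcal/mol in electronic energy between the separate, relaxed molecules of the two sides at ωB97X-D/6-311+G(d,p)//B3LYP-D3(BJ)/def2-SVP in the gas phase. The final single point gives a reaction energy of -21.0 kcal/mol in electronic energy between the separate, relaxed molecules of the two sides at ωB97X-D/def2-TZVP//B3LYP-D3(BJ)/def2-SVP in the gas phase.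

What remains is the distance of the barrier at the triple of levels with a new basis set from the barrier at the level of the geometry. In electronic energy in the gas phase, the change from B3LYP-D3(BJ)/def2-SVP to M06-2X/6-311+G(d,p)//B3LYP-D3(BJ)/def2-SVP raises the barrier, counted from the separated molecules, by 3.6 kcal/mol. For the next level, in electronic energy in the gas phase, the change from B3LYP-D3(BJ)/def2-SVP to ωB97X-D/6-311+G(d,p)//B3LYP-D3(BJ)/def2-SVP raises the barrier, counted from the separated molecules, by 4.8 kcal/mol. And for the final one, in electronic energy in the gas phase, the change from B3LYP-D3(BJ)/def2-SVP to ωB97X-D/def2-TZVP//B3LYP-D3(BJ)/def2-SVP raises the barrier, counted from the separated molecules, by 7.3 kcal/mol.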